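The bonds to account for in `Clc1cccc([N:9]=[N+:6]=[N-:2])c1.FC(F)(F)OC[C:8]#[CH:5]>>FC(F)(F)OC[c:8]1[n:2][n:6][n:9](-c2cccc(Cl)c2)[cH:5]1` are N9-C5 and N2-C8, and both are new. As drawn, from left to right, this step is a 1,3-dipolar cycloaddition of an azide to an alkyne. The structures say which atoms meet. N9 is the azide nitrogen that carries the chlorinated benzene ring, and N2 is the far end of the azide chain. C5 carries the hydrogen of the alkyne, and C8 carries the methylene group with the trifluoromethoxy group on it. No bond is drawn as breaking: N2, N6, N9, C5 and C8 all stand in the five-membered ring of `FC(F)(F)OCc1cn(-c2cccc(Cl)c2)nn1`.

What has to be known? How high does the saddle point lie above the separated molecules? How much energy separates the two sides of the step? And how much of each number belongs to the level at which it is taken? The saddle point and the minima on both sides were optimised at B3LYP-D3(BJ)/def2-SVP, and each further level named below is a single point on those geometries.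

A convention comes before any energy: what follows is electronic energy at B3LYP-D3(BJ)/def2-SVP in the gas phase, with each barrier counted from the separated molecules, wherever nothing else is named. The optimised structures yield a barrier that comes to 12.3 kcal/mol above the separated molecules, in electronic energy at B3LYP-D3(BJ)/def2-SVP in the gas phase. Across the whole step, the calculation finds a reaction energy of -73.4 kcal/mol between the separate, relaxed molecules of the two sides, in electronic energy at B3LYP-D3(BJ)/def2-SVP in the gas phase.

A sceptic asks next what a second level makes of the same structures. Single points bring a barrier that comes to 20.7 kcal/mol above the separated molecules, in electronic energy at M06-2X/def2-TZVP//B3LYP-D3(BJ)/def2-SVP in the gas phase. How large is the shift, and which way does it go? Going from B3LYP-D3(BJ)/def2-SVP to M06-2X/def2-TZVP//B3LYP-D3(BJ)/def2-SVP, in electronic energy in the gas phase, raises the barrier, counted from the separated molecules, by 8.4 kcal/mol. And the two sides of the step? The same single points carry a reaction energy of -70.1 kcal/mol between the separate, relaxed molecules of the two sides, in electronic energy at M06-2X/def2-TZVP//B3LYP-D3(BJ)/def2-SVP in the gas phase.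

A third level faces the same questions. Here the saddle point carries a barrier that comes to 18.0 kcal/mol above the separated molecules, in electronic energy at ωB97M-V/def2-TZVP//B3LYP-D3(BJ)/def2-SVP in the gas phase. What is the shift this time? Going from B3LYP-D3(BJ)/def2-SVP to ωB97M-V/def2-TZVP//B3LYP-D3(BJ)/def2-SVP, in electronic energy in the gas phase, raises the barrier, counted from the separated molecules, by 5.7 kcal/mol. For the step as a whole, this set of single points has a reaction energy of -73.7 kcal/mol between the separate, relaxed molecules of the two sides, in electronic energy at ωB97M-V/def2-TZVP//B3LYP-D3(BJ)/def2-SVP in the gas phase.

One level remains, with another basis set again. Its single point on the saddle point comes out as a barrier that comes to 17.7 kcal/mol above the separated molecules, in electronic energy at ωB97X-D/6-311+G(d,p)//B3LYP-D3(BJ)/def2-SVP in the gas phase. Its single points on the two sides hold a reaction energy of -74.9 kcal/mol between the separate, relaxed molecules of the two sides, in electronic energy at ωB97X-D/6-311+G(d,p)//B3LYP-D3(BJ)/def2-SVP in the gas phase. The last thing to ask for is the shift. Going from B3LYP-D3(BJ)/def2-SVP to ωB97X-D/6-311+G(d,p)//B3LYP-D3(BJ)/def2-SVP, in electronic energy in the gas phase, raises the barrier, counted from the separated molecules, by 5.4 kcal/mol.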